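The question is how high the barrier of the step drawn below lies and what the changing bonds look like at its transition state.

The drawn reaction is `O[C@H](C)/C=C/[C@@H]([C@H]1[C@@H]([C@@H](/C=C/C=C)OC1)[OH:9])O.[n+:5]1(ccc(N2CCCC2)cc1)[C:4](C(C)C)=O.C([O-:3])(=O)C>>O1[C@H](/C=C/C=C)[C@@H]([O:9][C:4](C(C)C)=O)[C@H]([C@@H](O)/C=C/[C@@H](C)O)C1.CC([OH:3])=O.C1CCN(c2cc[n:5]cc2)C1`. As drawn, the step is an acyl transfer from an acyl pyridinium ion to an alcohol, with a carboxylate taking the proton. On the left stand the substrate, the isobutyryl pyrrolidinopyridinium and the acetate. In the substrate, O9 is a hydroxyl oxygen on a ring carbon and bears H9. The ring of the substrate has five atoms, one of them oxygen. In the pyridinium, the carbonyl carbon C4 is bonded to the ring nitrogen N5, which carries the positive charge. The acetate carries its negative charge on O3. O9-C4 forms and H9-O3 forms, while C4-N5 breaks and O9-H9 breaks.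

The forecaster saw the structures, the changing bonds, the method and what was asked, and no number. The forecaster reasoned that the reactants would lie as a tight ion pair in the gas phase. This pairing should spend some of the electrostatic attraction. The remaining cost should come from bringing the secondary oxygen toward a carbonyl flanked by a branched isopropyl group and from bending the acyl unit out of planarity. The forecaster thought that the pyrrolidino group would make the carbonyl less electrophilic and add to that cost. Acetate should also be a very strong base in the gas phase. The forecaster concluded with one figure for the barrier from these terms. The forecaster reasoned that this basicity would leave the proton mostly transferred at the saddle point. H9-O3 should then be only slightly longer than a normal hydroxyl bond. C4-N5 should be clearly stretched at the saddle point by the pyramidalising of C4, and the bond should remain unbroken.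

Both energies and geometries come from OrbMol v2 (a neural network potential). The potential was built to copy ωB97M-V with def2-TZVPD. A small network taught on like steps at the potential's target DFT level adjusted the electronic energies and left the geometries unchanged. Counting starts at the minimum on the reactant side, with gas-phase electronic energy; at the start of the path the molecules lie together as a single complex. The calculation returns a 2.0 kcal/mol barrier. The blind guess of 9.0 kcal/mol for the barrier was 7.0 kcal/mol too high. The overall step comes with a reaction energy of -26.1 kcal/mol, between the minima at either end, where the products lie together as one complex. The start is one located arrangement of the partners, in one conformer, which need not be the lowest.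

Now the geometry. The Wiberg bond orders stem from GFN2-xTB. The attack on the carbonyl carbon gives O9-C4 of length 2.09 Å at the saddle, and the product has an O9-C4 distance of 1.36 Å at the end of the path. The optimised saddle point carries O9-C4 with a bond order of 0.22 in the transition state.

The proton comes next, with O9-H9 at 1.02 Å at the path's reactant end and H9-O3 at 0.98 Å in the path's last minimum. The saddle point shows O9-H9 at 1.21 Å at the saddle point and H9-O3 at 1.20 Å in the transition structure. The forecast of 1.12 Å for H9-O3 ended up 0.08 Å too short. The two bonds to the proton there have O9-H9 with a bond order of 0.38 and H9-O3 with a bond order of 0.44.

The leaving pyridine remains, and its saddle point has C4-N5 with a bond order of 0.84. In the computed geometries, the reactant has C4-N5 measuring 1.48 Å at the reactant end, and the saddle point has a C4-N5 length of 1.52 Å at the saddle point. The forecast of 1.70 Å for C4-N5 turned out 0.18 Å too long. Zero-point energy is missing from the electronic energies, while a hydrogen moves in this step. One barrier of the step, forward or back, lies near the method's error. At the end of this path the pyridine has left the carbon; a shallow tetrahedral adduct on the way is not ruled out at the reference level.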